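You start at the reactant end of the path, where every bond stands as drawn. Here is the reaction, with labels on the atoms that take part: `CC(=O)c1cc[nH:8]c(=[S:3])c1.[OH2:5]>>CC(=O)c1cc[n:8]c([SH:3])c1.[OH2:5]`. On the left you have a six-membered ring holding one nitrogen, N8, with an acetyl group on a ring carbon. N8 carries H8, and the ring carbon next to N8 carries S3 through a double bond. The partner is one water molecule, whose oxygen O5 carries H5 and a second hydrogen.

Now read the right side. The former H8 stands on O5, the former H5 stands on S3, and N8 has lost its hydrogen. So two bonds break, H8-N8 and O5-H5, and two bonds form, H8-O5 and S3-H5. The water molecule on the right is again a water molecule, with H8 in the place of H5.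

As drawn, from left to right, this step is a tautomerisation by a 1,3-proton shift over one relay molecule.

A word on the numbers you are about to see. Read every energy as electronic energy at B3LYP-D3(BJ)/ma-def2-SVP (with p functions on hydrogen) in a conductor-like polarizable continuum model of water unless the sentence names something else, and every barrier as measured from the complex of the two partners; the geometries were optimised in that medium too. Also, charges are IAO charges and bond orders are Wiberg bond orders in the IAO basis.

Now take the two moving hydrogens, H8 and H5, and the four bonds that hold them: H8-O5, S3-H5, H8-N8 and O5-H5. In the calculation, 4% into the stretch of the path in which the bonds change, the electronic energy at B3LYP-D3(BJ)/ma-def2-SVP (with p functions on hydrogen) in a conductor-like polarizable continuum model of water stands at 1.5 kcal/mol above the complex of the two partners; H8-O5 is 1.69 Å long (bond order 0.13), S3-H5 is 2.09 Å long (0.15), H8-N8 is 1.04 Å long (0.76), O5-H5 is 0.99 Å long (0.74).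

Where does the transition state lie? 50% of the stretch of the path in which the bonds change lies before the transition state. The calculation puts the climb to that saddle point at a 17.6 kcal/mol barrier in electronic energy above the complex of the two partners at B3LYP-D3(BJ)/ma-def2-SVP (with p functions on hydrogen) in a conductor-like polarizable continuum model of water. Beside it stands an 18.3 kcal/mol barrier in electronic energy above the complex of the two partners at ωB97M-V/def2-TZVP//B3LYP-D3(BJ)/ma-def2-SVP (with p functions on hydrogen) in a conductor-like polarizable continuum model of water.

How far have the four bonds come at the transition state? At the transition state the four forming and breaking bonds stand, on average, at 62% of their change in bond order; under 40% counts as early and over 60% as late, so it is late; the per cent of the stretch measures something else, the place on the way.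

Now the two bonds at H8: do H8-O5 and H8-N8 change one after the other, or as a pair? Along the path H8-O5 and H8-N8 change together. Where does each of them stand on the way? H8-O5 has made half of its change by 40% of the stretch of the path in which the bonds change, and H8-N8 has made half of its change by 40% of that stretch. And what of S3-H5 and O5-H5, the two bonds at H5? S3-H5 has made half of its change by 51% of that stretch, and O5-H5 has made half of its change by 51% of that stretch. Along the path the bonds change in one stage.

Now look again at H5, with S3-H5 and O5-H5. On the computed path, 73% into the stretch of the path in which the bonds change, the electronic energy at B3LYP-D3(BJ)/ma-def2-SVP (with p functions on hydrogen) in a conductor-like polarizable continuum model of water stands at 13.1 kcal/mol above the complex of the two partners; H8-O5 is 1.01 Å long (bond order 0.69), S3-H5 is 1.39 Å long (0.82), H8-N8 is 1.65 Å long (0.19), O5-H5 is 1.62 Å long (0.15). The point at 73% of that stretch is not the path's end: its energy stands 3.5 kcal/mol above the minimum at the product end of the path. The calculation gives a reaction energy of 9.6 kcal/mol in electronic energy between the minima at the two ends of the path at B3LYP-D3(BJ)/ma-def2-SVP (with p functions on hydrogen) in a conductor-like polarizable continuum model of water.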